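The question is which bonds change, and between which labelled atoms, in this step: `c1ccc(-c2ccc([C:2]3=[CH:5][C:3](=[O:9])[C:4](=[O:10])[O:1]3)cc2)nc1>>c1ccc(-c2ccc([C:2]([CH:5]=[C:3]=[O:9])=[O:1])cc2)nc1.[C-:4]#[O+:10]`. C2 of the reactant bears a phenyl ring, and the para position of that phenyl ring bears a pyridine ring, linked through the pyridine carbon next to its nitrogen; C5, the neighbour of C2, bears one hydrogen, C3 bears the ketone oxygen O9, and C4 bears the carbonyl oxygen O10. The step drawn here, read from left to right, is a loss of carbon monoxide from a furan-2,3-dione to an alpha-oxoketene. The five-membered ring of the reactant runs O1, C2, C5, C3, C4 and back to O1, with a double bond between C2 and C5. Two bonds break, O1-C4 and C4-C3, and both are bonds to C4. C4 leaves the ring with O10 and becomes the carbon of carbon monoxide, which is drawn with a negative formal charge on C4 and a positive one on O10. C4-O10, a double bond in the reactant, is a triple bond in carbon monoxide. The remaining four ring atoms form the open chain of the ketene. O1-C2 rises to a double bond, and C2 is a ketone carbon attached to the phenyl ring. C5-C2 drops to a single bond. C3-C5 rises to a double bond, and C3 is the ketene carbon at the end of the chain, joined to C5 and O9. A solvent model enters by single points alone, on the geometries optimised in the gas phase; the barriers told here are electronic energies, all at B3LYP-D3(BJ)/def2-SVP; a barrier is counted from the reactant at its lowest located minimum. In a conductor-like polarizable continuum model of acetonitrile this step's barrier is 32.2 kcal/mol; in the SMD (solvation model based on density) continuum model of acetonitrile it is 33.4 kcal/mol: a change of +1.2 kcal/mol. Taking the 368 counted steps of the class together, eight of ten shifts lie from +0.9 kcal/mol to +1.5 kcal/mol, around a median of +1.2 kcal/mol; this step is one of the counted; it lies within that span. As for a further step of this class, add 1.2 kcal/mol to its barrier in the conductor-like model of acetonitrile to estimate the one in the SMD model of acetonitrile; the margin on that is 0.3 kcal/mol (so far does the span reach from its median); such a margin leaves each model's own error aside. For the step at hand, 32.2 kcal/mol plus 1.2 kcal/mol gives 33.4 kcal/mol, the very value computed in the SMD model of acetonitrile, to the tenth; the barrier in the conductor-like model of acetonitrile, left as it is, lies 1.2 kcal/mol from the value computed in the SMD model of acetonitrile.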